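The present case is read first from the drawing. In the 3-fluorophenyl member the reaction is `CC[c:1]1o[cH:3][cH:8][cH:6]1.Fc1cccc([CH:2]=[O:5])c1>>CC[C@:1]12O[C@H:3]([CH:8]=[CH:6]1)[C@H:2](c1cccc(F)c1)[O:5]2`: an ethyl group sits on C1 of the furan ring, C3 carries only hydrogen, and C2, the aldehyde carbon, carries the aryl ring. Two bonds form, C3-C2 and C1-O5, and they give the bicyclic product `CC[C@@:1]12[CH:6]=[CH:8][C@@H:3](O1)[C@H:2](c1cccc(F)c1)[O:5]2`. As drawn, C8-C6 rises to a double bond, while C3-C8, C6-C1 and C2-O5 each drop to a single bond. The second member keeps `CCc1ccco1` and replaces the aldehyde `[O:5]=[CH:2]c1cccc(F)c1` by `[O:5]=[CH:2]c1ccccc1Cl`. The one change lies on the aryl ring, beside C2 and outside the reacting atoms. In the 2-chlorophenyl member the chlorine stands on the ring carbon next to the one bonded to C2; in the 3-fluorophenyl member one ring carbon lies between the fluorine and that position.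

From the structures one would expect the comparison to rest on where each halogen sits. The forecaster pictured the furan ring as the electron-rich partner and the aldehyde as the electron-poor one. The barrier should then fall as the aryl ring makes the carbonyl group more electrophilic. The chlorine should pull on C2 over a short distance, and the forecaster mistakenly thought that it should twist the aryl ring out of conjugation with the carbonyl group, though this aldehyde is in fact essentially planar. The fluorine would withdraw by induction alone and from a greater distance. The chlorine should also gain dispersive contact with the furan ring. The forecaster judged that these gains would outweigh any cost of a group so near C2. The forecaster concluded that the 2-chlorophenyl member would have the smaller electronic barrier.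

What follows is electronic energy at ωB97M-V/def2-TZVP on geometries from B3LYP-D3(BJ)/def2-SVP in the gas phase, with each barrier counted from the separated molecules, wherever nothing else is named. The blind forecast that the 2-chlorophenyl member would have the lower barrier holds: the barrier in electronic energy above the separated molecules at ωB97M-V/def2-TZVP//B3LYP-D3(BJ)/def2-SVP in the gas phase for the 2-chlorophenyl member, 18.9 kcal/mol, is lower than that for the 3-fluorophenyl member, 21.2 kcal/mol. On the size of the gap, the blind forecast of 1.5 kcal/mol for the gap by which the 2-chlorophenyl member would lie below the other, both barriers taken in electronic energy above the separated molecules at ωB97M-V/def2-TZVP//B3LYP-D3(BJ)/def2-SVP in the gas phase, came out 0.8 kcal/mol too small, which counts as a hit. Set side by side, the barrier in electronic energy above the separated molecules at ωB97M-V/def2-TZVP//B3LYP-D3(BJ)/def2-SVP in the gas phase of the 3-fluorophenyl member lies 2.3 kcal/mol above that of the 2-chlorophenyl member.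

The transition state of each member has the reacting atoms in a ring of six atoms, endo. The bond to ask about next is C3-C2, at the carbon that bears the aryl ring, and then C1-O5. The bond orders are of Wiberg's kind, in the IAO basis and the charges are IAO charges, at B3LYP-D3(BJ)/def2-SVP. Across the reacting atoms, the two members are about the same in the share of its change in bond order that C3-C2 has made, the share of its change in bond order that C1-O5 has made, the charge on C3, the charge on C1, the charge on C2 and the charge on O5, all at the transition state. Within the 2-chlorophenyl member, C3-C2 is further along than C1-O5 at the transition state of the 2-chlorophenyl member. Along the path, the transition state is central in both members.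

The step ends at the bicyclic products, and there the reaction energy in electronic energy between the separate, relaxed molecules of the two sides at ωB97M-V/def2-TZVP//B3LYP-D3(BJ)/def2-SVP in the gas phase for the 3-fluorophenyl member, 0.9 kcal/mol, is higher than that for the 2-chlorophenyl member, -1.3 kcal/mol. The closing comparison returns to the barriers: the barrier in electronic energy above the separated molecules at B3LYP-D3(BJ)/def2-SVP in the gas phase for the 3-fluorophenyl member, 21.0 kcal/mol, is higher than that for the 2-chlorophenyl member, 18.5 kcal/mol.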